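`CC(C)[N+:1]([B-:4](Cl)(Cl)[CH2:5][CH:7]=[CH2:9])=[CH2:3]`

C9-C3 has to form and C5-B4 has to break in `CC(C)[N+:1]([B-:4](Cl)(Cl)[CH2:5][CH:7]=[CH2:9])=[CH2:3]>>CC(C)[N:1]([B:4](Cl)Cl)[CH2:3][CH2:9][CH:7]=[CH2:5]`. Beside them, C7-C5 rises to a double bond, C9-C7 drops to a single bond, and N1-C3 drops to a single bond.

The step drawn here, read from left to right, is a transfer of the allyl group from boron to the imine carbon within the adduct of an allylborane with an imine, over a ring of six, giving an aminoborane.

Walk round the ring: C3 is bonded to N1, N1 to B4, B4 to C5, C5 to C7, C7 to C9, and the new bond from C9 closes back on C3. At the saddle point these six atoms lie roughly as in the boat form of cyclohexane.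

How high is that saddle point? One saddle point can carry several numbers, all correct, so which kind of energy is meant, and from which point is it counted?

The answer starts from a convention. Here the level is ωB97M-V/def2-TZVP//B3LYP-D3(BJ)/def2-SVP in the gas phase, energies are told in electronic energy and a barrier is measured from the reactant at its lowest located minimum, save where something else is named. The calculation finds a 20.3 kcal/mol barrier at ωB97M-V/def2-TZVP//B3LYP-D3(BJ)/def2-SVP in the gas phase, in electronic energy, above the reactant at its lowest located minimum.

What does the vibrational ground state do to this number? The same saddle point then carries a 20.5 kcal/mol barrier at ωB97M-V/def2-TZVP//B3LYP-D3(BJ)/def2-SVP in the gas phase, in electronic energy with zero-point energy, above the reactant at its lowest located minimum. Going from electronic energy to electronic energy with zero-point energy at B3LYP-D3(BJ)/def2-SVP in the gas phase moves the barrier, counted from the reactant at its lowest located minimum, by 0.2 kcal/mol: the two values count as about the same.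

And the enthalpy? The step shows a 19.7 kcal/mol barrier at ωB97M-V/def2-TZVP//B3LYP-D3(BJ)/def2-SVP in the gas phase, in enthalpy, above the reactant at its lowest located minimum. Going from electronic energy to enthalpy at B3LYP-D3(BJ)/def2-SVP in the gas phase moves the barrier, counted from the reactant at its lowest located minimum, by 0.6 kcal/mol: the two values count as about the same.

What of the free energy? The free energy of activation is the Gibbs free energy of the transition state minus that of the reactant, the term that enters the rate constant of the step. For this saddle point the calculation arrives at a 22.3 kcal/mol barrier at ωB97M-V/def2-TZVP//B3LYP-D3(BJ)/def2-SVP in the gas phase, in free energy (harmonic, 1 atm), above the reactant at its lowest located minimum. Going from electronic energy to free energy (harmonic, 1 atm) at B3LYP-D3(BJ)/def2-SVP in the gas phase raises the barrier, counted from the reactant at its lowest located minimum, by 2.0 kcal/mol.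

How far does the treatment of the low modes reach? Here the step has a 21.6 kcal/mol barrier at ωB97M-V/def2-TZVP//B3LYP-D3(BJ)/def2-SVP in the gas phase, in free energy (low modes after Grimme, 1 atm), above the reactant at its lowest located minimum. Going from electronic energy to free energy (low modes after Grimme, 1 atm) at B3LYP-D3(BJ)/def2-SVP in the gas phase raises the barrier, counted from the reactant at its lowest located minimum, by 1.3 kcal/mol.

Where does the standard state leave these two? The two treatments stand at a 22.3 kcal/mol barrier at ωB97M-V/def2-TZVP//B3LYP-D3(BJ)/def2-SVP in the gas phase, in free energy (harmonic, 1 M), above the reactant at its lowest located minimum and a 21.6 kcal/mol barrier at ωB97M-V/def2-TZVP//B3LYP-D3(BJ)/def2-SVP in the gas phase, in free energy (low modes after Grimme, 1 M), above the reactant at its lowest located minimum.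

From where is all this counted? The step starts from the single molecule `C=CC[B-](Cl)(Cl)[N+](=C)C(C)C`, and every barrier so far starts at the reactant at its lowest located minimum. The path itself begins at a minimum of its own, at its reactant end, and from there the climb comes out as a 20.2 kcal/mol barrier at ωB97M-V/def2-TZVP//B3LYP-D3(BJ)/def2-SVP in the gas phase, in electronic energy, above the minimum at the reactant end of the path.

Where does the step lead? It ends at `C=CCCN(B(Cl)Cl)C(C)C`. The path has a -20.0 kcal/mol reaction energy at B3LYP-D3(BJ)/def2-SVP in the gas phase, in electronic energy, between the minima at the two ends of the path. The path has a -19.3 kcal/mol reaction energy at ωB97M-V/def2-TZVP//B3LYP-D3(BJ)/def2-SVP in the gas phase, in electronic energy, between the minima at the two ends of the path.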